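`[Pd:4](<-[C:6]1N(c2c(cc(C)cc2C)C)CCN1c1c(cc(C)cc1C)C)([Cl:1])[C@@H:5](C(=O)OC)[CH2:3]c1ccc(C2=Nc3c(ncnc3OC2)N(C)C)cc1`

Look first at what survives the step: Pd4 keeps Cl1, C6 keeps its five-membered ring and its aryl groups, C5 keeps its ester, and the aryl ring on C3 keeps the fused ring system at its far end. You asked what it takes to move H3 onto the metal, and here is the step: `[Pd:4](<-[C:6]1N(c2c(cc(C)cc2C)C)CCN1c1c(cc(C)cc1C)C)([Cl:1])[C@@H:5](C(=O)OC)[CH2:3]c1ccc(C2=Nc3c(ncnc3OC2)N(C)C)cc1>>[PdH:4]<-1([Cl:1])(<-[C:6]2N(c3c(cc(cc3C)C)C)CCN2c2c(C)cc(cc2C)C)<-[CH:3](=[CH:5]1C(OC)=O)c1ccc(cc1)C1=Nc2c(OC1)ncnc2N(C)C`

The step is the loss of a beta hydrogen from a palladium alkyl to the metal. At the start Pd4 holds a dimesityl imidazolidinylidene carbene and chloride. The drawing leaves it out, but at the start H3 and C3 are already held by Pd4, an agostic contact. This is one step of the cycle, from a complex treated as formed. In the drawing Pd4-H3 forms while C3-H3 breaks; C3 joins Pd4 as part of the bound alkene. Both geometries and energies were taken from OrbMol v2, which is a neural network potential.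

A forecaster worked on this step with the drawing, the type of step and a note on the start, and no number. It reasoned that the C3-H3 bond filled the open site on Pd4 and had to lie opposite chloride, with H3 already near the metal and the bond already stretched, which left only a small change of geometry to make. It judged the transfer easy on three counts: the aryl ring on C3 could support the growing alkene and the partial positive charge there, the chloride opposite the incoming hydrogen favoured the new bond, and the ester on C5 made the alkene a good acceptor of electrons from the metal. Against that it set C5 staying opposite the strongly donating carbene, which weakened the alkene's hold, along with the mesityl groups crowding the forming square plane and the strain of bringing the substituted alkene into that plane. The new bond to the metal and the alkene's hold, it reasoned, only partly repaid the lost contact, and it looked for a slightly uphill step. From that it settled on a modest barrier and a fairly late saddle point, with the bond to the metal nearly formed and the carbon-hydrogen bond well stretched.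

Take the energy first, as that is what you asked about. OrbMol v2 was fitted to ωB97M-V/def2-TZVPD, and a small network taught at this level on like steps corrected its electronic energies. At the start C5 stands across Pd4 from C6, at the end the former H3 from Cl1, and no rearranged form was calculated. Counting starts at the starting form, with gas-phase electronic energy, except where stated. The step needs a climb of 1.3 kcal/mol in electronic energy to the saddle point and a free energy barrier of 1.1 kcal/mol at 298 K and one atmosphere (low modes treated after Grimme). The barrier belongs to a single starting conformer. The guess for the barrier in electronic energy, 6.0 kcal/mol, ended up 4.7 kcal/mol too high. The correction enters the electronic energy only, and the thermal terms are the potential's own. The end lies 1.6 kcal/mol below the start in electronic energy, and in free energy at 298 K, the end minus the start is -1.5 kcal/mol. On the end minus the start in electronic energy the forecaster offered 3.0 kcal/mol, which is 4.6 kcal/mol too high. In one direction, forward or back, the barrier lies near the method's error. Zero-point energy is missing from the electronic energies, while a hydrogen moves in this step.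

Now walk with H3 along the path. C3-H3 runs from 1.25 Å in the starting form to 1.65 Å at the top of the barrier, and Pd4-H3 is 1.56 Å at the top of the barrier and 1.53 Å in the final form. At the top of the barrier the angle C3-H3-Pd4 is 88°, in the final form 70°. On C3-H3 at the saddle the forecaster named 1.58 Å, which is 0.07 Å too short, and the forecast of 1.59 Å for Pd4-H3 in the transition state proved 0.03 Å too long. Turn then to the carbons that become the alkene. In the starting form Pd4-C3 is 2.26 Å, at the top of the barrier 2.24 Å. In the starting form Pd4-C5 is 2.05 Å, at the top of the barrier 2.13 Å, in the final form 2.23 Å, and C5-C3 goes from 1.48 Å through 1.41 Å at the top of the barrier to 1.37 Å. Pd4 also holds on to its other ligands throughout. Pd4-C6 goes from 2.06 Å through 2.03 Å at the top of the barrier to 1.99 Å, and Pd4-Cl1 stands at 2.37 Å at the top of the barrier, against 2.33 Å in the starting form and 2.41 Å in the final form. The ester on C5 and the aryl ring on C3 are the groups to watch at the finish. The bound alkene ends with its two groups on one side of the double bond.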